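How high is the barrier of the step `CO/[CH:6]=[CH:5]/C.C[C:3](=[O:1])[O:10][OH:4]>>CO[C@H:6]1[C@H:5](C)[O:4]1.C[C:3]([OH:1])=[O:10]`, and what does its transition state look like?

The forecaster could see the two structures, the bonds that change, the level and the medium; it could see no number of the calculation. As drawn, from left to right, this step is an epoxidation of an alkene by a peracid (the Prilezhaev reaction). Partner A is `C/[CH:5]=[CH:6]/OC`, which bears C5 and C6, and partner B is `C[C:3](=[O:1])[O:10][OH:4]`, which bears O1, C3, O4, H4 and O10.

Partner A has a double bond between C5 and C6, with a methoxy group on C6 and a methyl group on C5. In partner B, C3 carries a methyl group, a double bond to O1 and a single bond to O10; O10 is bonded to O4, and O4 bears H4. Read across the arrow, C5-O4 and C6-O4 form, C5-C6 drops to a single bond, O4-O10 and O4-H4 break, and H4-O1 forms. The first product has a three-membered ring of two carbons and one oxygen. The second product bears the former H4 on O1 and its double bond on O10, so the oxygen that takes up the hydrogen is the one drawn double in partner B.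

The forecaster reasoned that the methoxy group on C6 would make the alkene a good nucleophile toward the electrophilic oxygen O4. It expected that group to give a low barrier. The forecaster assumed that an attractive pre-complex would offset part of the barrier. The forecaster reasoned that so good a nucleophile would reach an early transition state with the peracid still close to its starting shape. The O4-O10 bond should be stretched moderately at that point. The O4-H4 bond should hardly lengthen, since the proton shift should trail the oxygen transfer and end after the barrier.

The answer now takes three things in turn: the geometry of the saddle point, the progress of each bond, and the energy.

The first question is how far the peracid has opened. The optimised structures have O4-O10 measuring 1.43 Å at the reactant end of the path and O4-O10 measuring 1.81 Å at the transition state. The forecast of 1.85 Å for O4-O10 was 0.04 Å too long, which counts as a hit.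

The second question concerns the hydrogen on O4. Here the path starts from O4-H4 measuring 0.99 Å at the reactant end of the path and reaches O4-H4 measuring 1.00 Å at the transition state. The forecast of 1.02 Å for O4-H4 was 0.02 Å too long, which counts as a hit.

The third question concerns the bonds that form. C6-O4 at the transition state, 2.33 Å, is longer than C5-O4, 2.07 Å. On the side of O1, the saddle point has H4-O1 measuring 1.68 Å at the transition state. The ring of the product stands closed at the end of the path, with C5-O4 measuring 1.46 Å at the product end of the path and C6-O4 measuring 1.43 Å.

Bond orders come in at this point. The charges are IAO charges and the bond orders are of Wiberg's kind, in the IAO basis, at B3LYP-D3(BJ)/def2-SVP. At the saddle point, the bond order of O4-H4 at the transition state, 0.74, is larger than that of O4-O10, 0.54, and the bond order of C5-O4 at the transition state, 0.30, is larger than that of C6-O4, 0.15. Counted as progress, O4-O10 stands at 45% of its change in bond order at the transition state, C5-O4 stands at 34% of its change in bond order and O4-H4 stands at 5% of its change in bond order. For the step as a whole, on average the several forming and breaking bonds stand at 22% of their change in bond order, and the calculation gives a synchronicity of 0.62 at the transition state. The blind forecast that the transition state would be early holds: the saddle point is early.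

On the sequence of events, along the path the bonds change in one stage, and along the path O4-O10 changes before O4-H4. For the migrating hydrogen, along the path H4-O1 and O4-H4 change together.

The energy remains. The frontier orbitals of the separate molecules come in here: the gap from the HOMO of partner A to the LUMO of partner B at B3LYP-D3(BJ)/def2-SVP, 5.6 eV, is smaller than the gap from the HOMO of partner B to the LUMO of partner A at B3LYP-D3(BJ)/def2-SVP, 8.9 eV. Energies are given in electronic energy at ωB97X-D/def2-SVP//B3LYP-D3(BJ)/def2-SVP in the gas phase, unless something else is named, and a barrier is counted from the separated molecules. Over the whole step the calculation gives a -56.1 kcal/mol reaction energy in electronic energy between the separate, relaxed molecules of the two sides at ωB97X-D/def2-SVP//B3LYP-D3(BJ)/def2-SVP in the gas phase. For the climb to the saddle point, on the geometries optimised at B3LYP-D3(BJ)/def2-SVP, the saddle point's and those of the minima on both sides, the barrier in electronic energy above the separated molecules in the gas phase comes to 6.9 kcal/mol at B3LYP-D3(BJ)/def2-SVP, 5.7 kcal/mol at B3LYP-D3(BJ)/6-31G(d), 20.3 kcal/mol at M06-2X/6-31G(d), 18.6 kcal/mol at ωB97X-D/def2-TZVP and 17.1 kcal/mol at ωB97X-D/def2-SVP. The blind forecast of 11.0 kcal/mol for the barrier in electronic energy above the separated molecules at ωB97X-D/def2-SVP//B3LYP-D3(BJ)/def2-SVP in the gas phase was 6.1 kcal/mol too low.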